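`F[C:3](=[CH2:2])[CH2:8][CH2:1][C:4](c1ccccc1)=[CH2:6]`

Reading the drawing: fluorine sits on C3 and a phenyl ring sits on C4, the inner carbons of the two alkene units. C2 and C6 are the bare methylene ends of those alkenes. C8 and C1 are the two methylene groups of the chain that links C3 to C4, and they are bonded to each other.

The reaction as drawn: `F[C:3](=[CH2:2])[CH2:8][CH2:1][C:4](c1ccccc1)=[CH2:6]>>F[C:3]([CH2:2][CH2:6][C:4](c1ccccc1)=[CH2:1])=[CH2:8]`.

As drawn, from left to right, this step is a Cope rearrangement.

The molecules on the two sides of this step are the same, though atoms have changed places: the step is degenerate.

C2-C6 forms and C8-C1 breaks. C3-C8 rises to a double bond and C1-C4 rises to a double bond. C2-C3 drops to a single bond and C4-C6 drops to a single bond.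

From the structures alone, the forecaster reasoned that the phenyl group would delocalize radical-like character at C4 in the transition state. It reasoned that this would lower the barrier relative to the parent compound. The fluorine on C3 should stabilize its carbon as well, with a milder effect than the phenyl group. The forecaster thought the two groups would also tighten the six-membered ring of the transition state. Bond formation at C2-C6 should then lead the breaking of C8-C1. The forecaster reasoned that the symmetry of a degenerate process would put the transition state in a central position. The path should run in a single stage, with one transition state and no intermediate-like region.

Now the path itself. Note to self: unless the sentence names something else, read every energy as electronic energy at B3LYP-D3(BJ)/def2-SVP in the gas phase and every barrier as measured from the minimum at the reactant end of the path. Also, the bond orders are of Wiberg's kind, in the IAO basis and the charges are IAO charges.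

Start with the distances C2-C6 and C8-C1: at 1% of the stretch of the path in which the bonds change, the electronic energy at B3LYP-D3(BJ)/def2-SVP in the gas phase is 11.9 kcal/mol above the minimum at the reactant end of the path, with C2-C6 at 2.58 Å (bond order 0.06), C8-C1 at 1.58 Å (0.94).

Where does the transition state lie? The transition state comes at 51% of the stretch of the path in which the bonds change.

For the height of that saddle point, one evaluation gives a 37.8 kcal/mol barrier above the minimum at the reactant end of the path, in electronic energy at ωB97M-V/def2-TZVP//B3LYP-D3(BJ)/def2-SVP in the gas phase. The path's own profile has a 30.8 kcal/mol barrier above the minimum at the reactant end of the path, in electronic energy at B3LYP-D3(BJ)/def2-SVP in the gas phase. The blind forecast of 29.0 kcal/mol for the barrier in electronic energy above the minimum at the reactant end of the path at B3LYP-D3(BJ)/def2-SVP in the gas phase came out 1.8 kcal/mol too low, which counts as a hit.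

How do C2-C6 and C8-C1 share the work: in one go, or one after the other? C2-C6 has made half of its change by 40% of the stretch of the path in which the bonds change, and C8-C1 has made half of its change by 60% of that stretch. At the transition state, C2-C6 is further along than C8-C1. On the sequence: the blind forecast that C2-C6 would change before C8-C1 along the path holds: along the path C2-C6 changes before C8-C1.

For the position of the saddle point in terms of the bonds, the blind forecast that the transition state would be central holds: at the transition state the two forming and breaking bonds stand, on average, at 51% of their change in bond order; under 40% counts as early and over 60% as late, so it is central; the per cent of the stretch measures something else, the place on the way. The blind forecast that the path would run in one stage holds: the path runs in one stage.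

Now back to C2-C6 and C8-C1: at 96% of the stretch of the path in which the bonds change, the electronic energy at B3LYP-D3(BJ)/def2-SVP in the gas phase is 12.6 kcal/mol above the minimum at the reactant end of the path, with C2-C6 at 1.58 Å (bond order 0.94), C8-C1 at 2.54 Å (0.07). At 96% of that stretch the path is not yet at its end: the energy there lies 12.6 kcal/mol above the minimum at the product end of the path. The step has a reaction energy that comes to 0.0 kcal/mol between the minima at the two ends of the path, in electronic energy at B3LYP-D3(BJ)/def2-SVP in the gas phase.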